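At the reactant end of the path stand two partners, and a careful reader asks what is actually there before asking anything else. The reaction as drawn is `COC(=O)[C:3]#[N+:9][S-:4].O=C(c1ccco1)[CH:2]=[CH2:7]>>COC(=O)[C:3]1=[N:9][S:4][CH2:7][C@H:2]1C(=O)c1ccco1`. One partner, `COC(=O)[C:3]#[N+:9][S-:4]`, holds the chain C3, N9, S4: a triple bond joins C3 to N9, N9 bears a positive formal charge, S4 bears a negative one, and C3 also carries a methyl ester group. The other partner, `[CH2:7]=[CH:2]C(=O)c1ccco1`, is an alkene. A double bond joins C2 to C7, C7 is a methylene end, and C2 carries a ketone carbonyl group attached to a furan ring.

The step drawn here, read from left to right, is a 1,3-dipolar cycloaddition of a nitrile sulfide to an alkene.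

What must change can be read from the two sides of the drawing. C3 has to bind C2, and S4 has to bind C7, so two bonds form. C3-N9 drops to a double bond. C2-C7 drops to a single bond. The drawn product, `COC(=O)C1=NSC[C@H]1C(=O)c1ccco1`, holds a five-membered ring. The ester group and the furan ketone stay intact, and they appear on neighbouring ring carbons.

A drawing gives the atoms at the two ends and nothing between them, so the open points need stating. How high is the barrier? Where on the path does the transition state lie? How many stages does the path have? And do the two new bonds change together or one after the other?

Any answer needs its terms defined. Energies are given in electronic energy at B3LYP-D3(BJ)/def2-SVP in the gas phase, unless something else is named, and a barrier is counted from the complex of the two partners. Likewise, by bond order is meant the Wiberg bond order in the IAO basis, by charge the IAO charge.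

The atoms to watch are those of the two new bonds, so their separations come under inspection at once. 4% into the stretch of the path in which the bonds change, the electronic energy at B3LYP-D3(BJ)/def2-SVP in the gas phase stands at 3.4 kcal/mol above the complex of the two partners; C3-C2 is 2.83 Å long (bond order 0.03), S4-C7 is 2.97 Å long (0.08).

The next thing to locate is the top of the climb. The transition state lies at 42% of the stretch of the path in which the bonds change, and judged by how far the bond changes have come, the transition state is early.

How high is that top? The calculation finds a barrier in electronic energy above the complex of the two partners at B3LYP-D3(BJ)/def2-SVP in the gas phase that comes to 8.2 kcal/mol. Beside it stands a barrier in electronic energy above the complex of the two partners at ωB97M-V/def2-TZVP//B3LYP-D3(BJ)/def2-SVP in the gas phase that comes to 9.8 kcal/mol.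

A single height says nothing yet on the number of stages, so that needs its own answer. The path has a single stage.

That leaves the question of order, and the fair test is to take each new bond by itself and ask where its change passes the middle. C3-C2 reaches half of its change at 59% of the stretch of the path in which the bonds change, and S4-C7 reaches half of its change at 56% of that stretch.

The last place to inspect lies on the other side of the top, with the same two atom pairs in view. 98% into the stretch of the path in which the bonds change, the electronic energy at B3LYP-D3(BJ)/def2-SVP in the gas phase stands at 27.3 kcal/mol below the complex of the two partners; C3-C2 is 1.61 Å long (bond order 0.91), S4-C7 is 2.06 Å long (0.89). The point at 98% of that stretch is not the path's end: its energy stands 9.9 kcal/mol above the minimum at the product end of the path. The step as a whole carries a -37.2 kcal/mol reaction energy in electronic energy between the minima at the two ends of the path at B3LYP-D3(BJ)/def2-SVP in the gas phase. B3LYP-D3(BJ)/def2-SVP puts this step's reaction energy too high: on the same geometries ωB97M-V/def2-TZVP gives -48.4 kcal/mol.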